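Start with what you can read off the drawings, and leave the reaction aside for a moment. Here is the ring, `O=c1o[cH:9][cH:1][cH:5][cH:8]1`, and here is its partner, `c1cc([CH:2]=[CH2:3])ccn1`. What sits on the atoms that are going to react? The ring is a pyrone, and its four carbons C9, C1, C5 and C8 each carry one hydrogen and no other group. Now look at the neighbours. C9 is bonded to the ring oxygen, and C8 is bonded to the carbonyl carbon. That oxygen and that carbon are bonded to each other, and this gives you an ester group inside the ring. The partner is a vinylpyridine. C3 is a methylene end with two hydrogens. C2 carries one hydrogen and the pyridine ring, attached through the ring carbon opposite the nitrogen.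

Now write down the whole step: `O=c1o[cH:9][cH:1][cH:5][cH:8]1.c1cc([CH:2]=[CH2:3])ccn1>>O=C1O[C@H:9]2[CH:1]=[CH:5][C@@H:8]1[CH2:3][C@H:2]2c1ccncc1`. As drawn, from left to right, this step is a Diels-Alder reaction of a 2-pyrone with an alkene.

Which bonds change? Two bonds form, C8-C3 and C9-C2, and no bond breaks as drawn. What does that connect? C8, the carbon next to the carbonyl carbon, gets the methylene end. C9, the carbon next to the ring oxygen, gets the carbon that bears the pyridine ring. And the double bonds? C3-C2 drops to a single bond. In the pyrone ring, C8-C5 drops to a single bond, C1-C9 drops to a single bond, and C5-C1 rises to a double bond.

What do you have at the end? The product is `O=C1O[C@H:9]2[CH:1]=[CH:5][C@@H:8]1[CH2:3][C@H:2]2c1ccncc1`. Follow the path through C8, C3, C2, C9, C1 and C5: that is six atoms, a new six-membered ring. C8 and C9 are now joined by three bridges. One is C5 and C1, with the double bond between them. One is C3 and C2. The third is the carbonyl carbon and the ring oxygen, which means the ester group is still there, now as a bridge. The pyridine ring stays on C2, drawn as it was in the partner.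

Energies are electronic, at B3LYP-D3(BJ)/def2-SVP in the gas phase, counted from the complex of the two partners; how far a bond has come means the share made of its change in Wiberg bond order between the path's two ends. 22.6 kcal/mol is the barrier, -15.6 kcal/mol the reaction energy. The saddle point in numbers: C8-C3 2.13 Å (bond order 0.44) and C9-C2 2.25 Å (bond order 0.35). On the mean the two forming bonds have come 41% of their way at the saddle point; the 181 steps of its class computed alike show a median of 40%, eight of ten between 37% and 43%: this step lies inside that span. Of these steps the half with a reaction energy of -14.4 kcal/mol or under has its saddle points at a median of 40%, the other half at 41%: within a point of each other: in this class the two halves do not part; this step is of the more downhill half. Three classes, computed alike and ordered by their median reaction energies, each with that median and, behind it, the median of how far the bonds have come at its saddle points: 101 steps of the kind a gas-phase shift of a hydrogen from oxygen to silicon within the Lewis adduct of a silylene with a single water or alcohol molecule, the second half of the insertion into the O-H bond: -55.2 kcal/mol, 60%; this step's own class, 181 steps: -14.4 kcal/mol, 40%; 709 steps of the kind an electrocyclic ring opening of a cyclobutenone to a vinylketene: -1.0 kcal/mol, 59%. In this step's class the bonds have come within 3 points of the class's median in eight of ten or more of the steps: so much to allow for on a next step of the class. With the geometries unchanged, a better level, ωB97M-V/def2-TZVP, gives this step a reaction energy of -22.9 kcal/mol. At ωB97M-V/def2-TZVP the median reaction energy for this step's class would be about -21 kcal/mol in place of -14.4 kcal/mol.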